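The bonds to make in `FC(F)(F)/[CH:4]=[CH:6]/[CH:9]=[CH2:3].N#CCOC(=O)[CH:1]=[CH2:5]>>N#CCOC(=O)[C@H:1]1[CH2:3][CH:9]=[CH:6][C@@H:4](C(F)(F)F)[CH2:5]1` are C3-C1 and C4-C5: both form between the two molecules, one at each end of the diene. Nothing has to break outright; C3-C9 drops to a single bond, C6-C4 drops to a single bond, C1-C5 drops to a single bond, and C9-C6 rises to a double bond. The diene is an open chain of four carbons, C3, C9, C6 and C4, with a bare methylene end at C3 and a trifluoromethyl group on C4. C9 and C6 stand between these two ends and each bears one hydrogen. Its partner is the cyanomethyl ester of acrylic acid, an alkene with a methylene end at C5 and the ester carbonyl on C1; beyond the ester oxygen, a methylene group carries the cyano group. At the transition state the reacting atoms form a ring of six atoms, the arrangement is endo, and the carbonyl on C1 is s-cis, its oxygen on the same side of its bond to C1 as the double bond C1-C5. The product carries a new six-membered carbon ring. In that ring C1 bears the ester group, C4 bears the trifluoromethyl group, and C3 and C5 are methylene groups.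

31 reactions that we have computed ourselves make up a card (the numbers of one class's reactions, counted together) of this reaction's class: each is, as drawn, a Diels-Alder reaction; without exception they pair a 1-substituted open-chain diene with a monosubstituted alkene; for each the path counted is the one that puts the dienophile's carbonyl, cyano or nitro group on its double bond endo (under the diene, towards its two inner carbons) and places the carbon that bears it 1,3 to the diene's substituted carbon on the new ring. Electronic energies throughout, at ωB97M-V/def2-TZVP//B3LYP-D3(BJ)/def2-SVP in the gas phase; barriers are measured from the separated molecules. The card's barriers have a median of 18.5 kcal/mol; eight of ten lie between 14.6 kcal/mol and 22.4 kcal/mol. The card's test on itself: each member is left out in turn and given the median of the others; the mean absolute error is 3.6 kcal/mol, and 10% of the estimates lie within two kcal/mol. Without this reaction in the count the card's median, its estimate, is 18.6 kcal/mol. Calculated, this reaction's barrier is 14.4 kcal/mol. The range of eight in ten of the card's barriers has this one under its lower end. The estimate stands 4.2 kcal/mol too high, which is larger than the 3.6 kcal/mol that the card errs by on the mean. For the two forming bonds the card keeps two counts: one of the shorter and one of the longer in each reaction; at the saddle point, for the shorter forming bond (C4-C5 here) the card's middle eight tenths run from 2.06 Å to 2.15 Å, the card's estimate is 2.11 Å, the calculated length 2.12 Å; for the longer forming bond (C3-C1 here) the card's middle eight tenths run from 2.33 Å to 2.52 Å, the card's estimate is 2.42 Å, the calculated length 2.43 Å.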